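The reactant `O=[CH:6][C:4]1([CH:2]=O)CO1` is an oxirane whose ring carbon C4 carries two formyl groups. One of them is built on C2, which bears H2 and a carbonyl oxygen. The other is built on C6, which has a hydrogen and a carbonyl oxygen of its own. C4 is also joined to the ring oxygen and to the ring methylene carbon, so it has four partners and no hydrogen.

What has to happen can be read from the products `O=[CH2:6]` and `O=[C:2]=[C:4]1CO1`. C2-H2 breaks. C6-H2 forms. C4-C6 breaks, and C6 leaves with its oxygen and two hydrogens as formaldehyde. What stays is a ketene unit attached to the three-membered ring, with C2-C4 drawn as a double bond. C2 and C6 are both bonded to C4, so the reacting atoms H2, C2, C4 and C6 form a ring of four atoms at the transition state.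

How costly should this be? The forecaster reasoned that a hydrogen passing between two carbons at an acute angle would be expensive, since a sigma bond would be stretched with no ionic help. It also thought that a ketene carbon inside the small ring would make the products costly, so the transition state should lie toward the product side. The barrier was therefore expected to be high.

Which bond should move first? The forecaster argued that ketene character at C2 and C4 would have to build up before C6 could accept the hydrogen. It thus expected C4-C6 to lengthen ahead of the arrival of H2 at C6. With one saddle point and coupled motions, the path was expected to run without any pause.

Two conventions are needed to follow the path. For the energies, barriers are counted from the minimum at the reactant end of the path; unless something else is named they are given in electronic energy, in the gas phase, at B3LYP-D3(BJ)/def2-SVP. For the bonds, the charges are IAO charges and the bond orders are of Wiberg's kind, in the IAO basis.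

Where is the top, and where does H2 stand there? In the calculation at 38% of the stretch of the path in which the bonds change the electronic energy at B3LYP-D3(BJ)/def2-SVP in the gas phase is 67.4 kcal/mol above the minimum at the reactant end of the path, with C6-H2 at 1.23 Å (bond order 0.69), C2-H2 at 1.90 Å (0.14), C4-C6 at 1.65 Å (0.72). This point is the saddle point itself, and the blind forecast that the transition state would be late holds: judged by how far the bond changes have come, the transition state is late.

How high is the climb? The path's own level gives a barrier in electronic energy above the minimum at the reactant end of the path at B3LYP-D3(BJ)/def2-SVP in the gas phase that comes to 67.4 kcal/mol. A single-point energy on the same geometries yields a barrier in electronic energy above the minimum at the reactant end of the path at ωB97M-V/def2-TZVP//B3LYP-D3(BJ)/def2-SVP in the gas phase that comes to 73.4 kcal/mol. On the height, the blind forecast of 60.0 kcal/mol for the barrier in electronic energy above the minimum at the reactant end of the path at B3LYP-D3(BJ)/def2-SVP in the gas phase was 7.4 kcal/mol too low.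

How do the two bonds to hydrogen relate? Along the path C2-H2 and C6-H2 change together. The carbon-carbon bond is a separate matter: along the path C4-C6 lags behind C2-H2. As to the sequence, the blind forecast that C4-C6 would change before C6-H2 along the path does not hold: along the path C6-H2 changes before C4-C6.

Does the path pause anywhere between these events? The forecast that the path would run in one stage holds: the path has a single stage.

What remains is the parting of formaldehyde from the ketene, and the bond to watch is the one between C4 and C6. Near the product end, at 98% of the stretch of the path in which the bonds change the electronic energy at B3LYP-D3(BJ)/def2-SVP in the gas phase is 48.5 kcal/mol above the minimum at the reactant end of the path, with C6-H2 at 1.12 Å (bond order 0.91), C2-H2 at 2.67 Å (0.00), C4-C6 at 2.30 Å (0.15).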